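`COC(=O)[C:8]#[N+:2][S-:3].CCO[C:6]1=[CH:4]CCC1`

Two new bonds have to be made in this reaction, C8-C6 and S3-C4, and two multiple bonds each give up one bond's worth of order, C8-N2 and C6-C4: `COC(=O)[C:8]#[N+:2][S-:3].CCO[C:6]1=[CH:4]CCC1>>CCO[C@@:6]12CCC[C@@H:4]1[S:3][N:2]=[C:8]2C(=O)OC`. Nothing is cut outright and no atom leaves. Every atom of both partners ends up in the product, so this is a plain addition.

The left-hand partner is a short chain: a methyl ester on C8, C8 triply bonded to N2, and N2 bonded to S3. As drawn, N2 carries a formal plus charge and S3 a formal minus charge. The right-hand partner is a cyclopentene with an ethoxy group on C6 and one hydrogen on C4, the two carbons of its double bond.

Reading across the arrow, I pair up the ends. The ester-bearing C8 is joined to the ethoxy-bearing C6, and S3 is joined to C4, the carbon with the hydrogen. C8-N2 is drawn as a double bond in the product, and C6-C4 drops to a single bond. The bond between sulfur and nitrogen stays single, and both formal charges are gone.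

The product has a new five-membered ring of sulfur, nitrogen and three carbons. It shares one carbon-carbon bond with the old five-membered carbon ring. C6 now bears the ethoxy group and no hydrogen, while C4 keeps its hydrogen and carries sulfur. Both are drawn as stereocentres. The ester group stays on C8 throughout. All of this is one step, with a single saddle point between the pair of partners and the product.

How high is that pass?

No structure was relaxed in a solvent: each number there rests on single points at the gas-phase geometries and is set against the gas phase; energies are electronic, at B3LYP-D3(BJ)/def2-SVP, the barrier counted from the complex of the two partners; 0.5 kcal/mol or less counts as about the same. The calculation gives this step a barrier of 15.9 kcal/mol in the gas phase. In the conductor-like model acetonitrile lowers the barrier by 0.1 kcal/mol and toluene leaves it unchanged to the tenth of a kcal/mol: both count as about the same as in the gas phase. In SMD acetonitrile raises the barrier by 0.6 kcal/mol and toluene raises it by 0.9 kcal/mol. For toluene SMD leaves the barrier 0.9 kcal/mol above the conductor-like model's, the larger of the two gaps between the models. The ethoxy oxygen stays bonded to C6 on both sides of the arrow. The charges are IAO charges. The labelled atoms are the chain's carbon C8, nitrogen N2 and sulfur S3 and the ring's alkene carbons C6 and C4: C8-C6 and S3-C4 are the new bonds, C8-N2 goes from triple to double as drawn, and C6-C4 drops to a single bond. The labelled atoms bear about as much charge, whatever its sign, at the transition state as at the reactant end of the path. Take 100 steps computed alike whose labelled atoms bear about as much charge, signs aside, at the transition state: acetonitrile in the conductor-like model lowers the barrier in 46 of them, leaves it about the same in 36 and raises it in 18; this step is among the 36 with about the same barrier; in SMD acetonitrile raises this step's barrier.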